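How high is the barrier of this step, when one saddle point can be quoted as several different numbers?

Begin with the groups on the reacting atoms, as drawn in `CC(=O)OC[C:8](=[O:3])[CH2:5][SiH3:4]>>CC(=O)OC[C:8]([O:3][SiH3:4])=[CH2:5]`. On the left, the carbonyl carbon C8 carries the oxygen O3, the methylene carbon C5 and an acetoxymethyl group. The silyl group, with its silicon Si4, sits on C5, next to the carbonyl carbon. On the right, Si4 sits on O3, and C5 is a methylene end doubly bonded to C8. So Si4-O3 forms and Si4-C5 breaks, while C5-C8 rises to a double bond and C8-O3 drops to a single bond.

As drawn, from left to right, this step is a 1,3-shift of a silyl group from carbon to oxygen.

The forecaster pictured silicon bridging C5 and O3 at the saddle point. It reasoned that the poor angle at silicon would make the climb hard. The forecaster expected silicon's ability to expand its coordination to ease that climb. The acetoxymethyl group should be a spectator that adds a little to the barrier. The forecaster argued that trading a carbon-silicon bond for a much stronger oxygen-silicon bond would outweigh the lost carbonyl pi bond. The product should therefore lie below the reactant, with the neighbouring ester trimming the gain.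

Now we need a convention for the count. Energies are given in electronic energy at ωB97M-V/def2-TZVP//B3LYP-D3(BJ)/def2-SVP in the gas phase and a barrier is counted from the reactant at its lowest located minimum, unless something else is named. On that footing the calculation arrives at a 30.0 kcal/mol barrier above the reactant at its lowest located minimum, in electronic energy at ωB97M-V/def2-TZVP//B3LYP-D3(BJ)/def2-SVP in the gas phase. The blind forecast of 37.0 kcal/mol for the barrier in electronic energy above the reactant at its lowest located minimum at ωB97M-V/def2-TZVP//B3LYP-D3(BJ)/def2-SVP in the gas phase proved 7.0 kcal/mol too high.

Next, ask where the count starts. The path has a minimum of its own at its reactant end, and from there the climb comes out as a 28.0 kcal/mol barrier above the minimum at the reactant end of the path, in electronic energy at ωB97M-V/def2-TZVP//B3LYP-D3(BJ)/def2-SVP in the gas phase.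

Now keep the structures fixed and change the method that supplies the energies. On the geometries optimised at B3LYP-D3(BJ)/def2-SVP, the saddle point's and those of the minima on both sides, the barrier in electronic energy above the reactant at its lowest located minimum in the gas phase comes to 34.1 kcal/mol at B3LYP-D3(BJ)/def2-SVP, 32.0 kcal/mol at B3LYP/6-31G(d), 33.2 kcal/mol at B3LYP-D3(BJ)/6-31G(d) and 30.0 kcal/mol at ωB97M-V/def2-TZVP. With B3LYP-D3(BJ)/def2-SVP as the reference, B3LYP/6-31G(d)//B3LYP-D3(BJ)/def2-SVP gives a barrier, counted from the reactant at its lowest located minimum, that is 2.1 kcal/mol lower, in electronic energy in the gas phase. Then, with B3LYP-D3(BJ)/def2-SVP as the reference, B3LYP-D3(BJ)/6-31G(d)//B3LYP-D3(BJ)/def2-SVP moves the barrier, counted from the reactant at its lowest located minimum, by no more than 0.9 kcal/mol, in electronic energy in the gas phase: the two values count as about the same.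

Last comes the surrounding medium, tried with four continuum treatments. Going from the gas phase to a conductor-like polarizable continuum model of acetonitrile at B3LYP-D3(BJ)/def2-SVP, in electronic energy, moves the barrier, counted from the reactant at its lowest located minimum, by 0.7 kcal/mol: the two values count as about the same. Then, going from the gas phase to the SMD (solvation model based on density) continuum model of acetonitrile at B3LYP-D3(BJ)/def2-SVP, in electronic energy, moves the barrier, counted from the reactant at its lowest located minimum, by 0.4 kcal/mol: the two values count as about the same. For the second solvent, going from the gas phase to a conductor-like polarizable continuum model of toluene at B3LYP-D3(BJ)/def2-SVP, in electronic energy, moves the barrier, counted from the reactant at its lowest located minimum, by 0.3 kcal/mol: the two values count as about the same. Its other model behaves this way: going from the gas phase to the SMD (solvation model based on density) continuum model of toluene at B3LYP-D3(BJ)/def2-SVP, in electronic energy, moves the barrier, counted from the reactant at its lowest located minimum, by 0.3 kcal/mol: the two values count as about the same.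

And where does the step lead? The step has a reaction energy of -7.8 kcal/mol between the minima at the two ends of the path, in electronic energy at ωB97M-V/def2-TZVP//B3LYP-D3(BJ)/def2-SVP in the gas phase. The calculation also gives a reaction energy of -5.3 kcal/mol between the minima at the two ends of the path, in electronic energy at B3LYP-D3(BJ)/def2-SVP in the gas phase. Another count yields a reaction energy of -5.9 kcal/mol between the reactant and the product, each at its lowest located minimum, in electronic energy at ωB97M-V/def2-TZVP//B3LYP-D3(BJ)/def2-SVP in the gas phase. The blind forecast of -12.0 kcal/mol for the reaction energy in electronic energy between the reactant and the product, each at its lowest located minimum at ωB97M-V/def2-TZVP//B3LYP-D3(BJ)/def2-SVP in the gas phase proved 6.1 kcal/mol too low.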